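Which bonds change in `Fc1ccccc1/[N:8]=[CH:7]/[C:3]1=[C:9]([CH3:2])CCC1>>Fc1ccccc1[NH:8]/[CH:7]=[C:3]1/CCC[C:9]1=[CH2:2]`, and what stands on each side of this step? H2-N8 has to be made and H2-C2 has to be broken. The step drawn here, read from left to right, is a [1,5] sigmatropic shift of hydrogen from a methyl group, cis to the imine carbon and facing the lone pair of nitrogen, to the nitrogen of a 1-azadiene, giving a dienamine. The reactant is an imine built on a cyclopentene, a five-membered carbocycle with one double bond and three methylene groups. The two alkene carbons of that ring are C3 and C9, joined by the double bond C9-C3. C9 carries the methyl carbon C2, which holds H2 and two further hydrogens. C3 carries the imine carbon C7, which bears one hydrogen and a double bond to N8. N8 has no hydrogen on this side; its other substituent is an ortho-fluorophenyl group, in which the fluorine stands on the ring carbon next to the one bonded to N8. The product is an isomer of the reactant, with the former H2 on N8. Its nitrogen is bonded by three single bonds, to H2, to C7 and to the fluorophenyl ring. C2-C9 rises to a double bond, and C2 is now a terminal methylene carbon with two hydrogens. C3-C7 rises to a double bond, and C7 now bears its hydrogen and N8. C9-C3 drops to a single bond, and C7-N8 drops to a single bond. The geometries come from B3LYP-D3(BJ)/def2-SVP and stay the same at both levels; all energies are electronic energies in the gas phase; each reaction energy is taken between the reactant and the product, each at its lowest located minimum. For this step the calculation gives a reaction energy of 4.4 kcal/mol at M06-2X/def2-TZVP and of 5.5 kcal/mol at ωB97M-V/def2-TZVP; the shift is +1.1 kcal/mol. For this class (193 counted steps), the same change of level shifts the reaction energy by +1.1 kcal/mol in the median, by +0.6 kcal/mol to +1.5 kcal/mol in eight of ten; among those counted, this step lies inside that span. As to a further step of the class, its reaction energy at M06-2X/def2-TZVP plus 1.1 kcal/mol stands for the one at ωB97M-V/def2-TZVP, give or take 0.5 kcal/mol, as far as that span reaches from the median; that margin is on the change of level alone. Worked on this step, 4.4 kcal/mol plus 1.1 kcal/mol makes 5.5 kcal/mol: the value at ωB97M-V/def2-TZVP, to the tenth; without the median shift the two values lie 1.1 kcal/mol apart.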